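`C[n:3]1[n:5][n:2][c:9](-c2ccc(-c3ccoc3)cc2)[n:6]1`

A methyl group sits on N3 and a para-disubstituted benzene ring sits on C9 in `C[n:3]1[n:5][n:2][c:9](-c2ccc(-c3ccoc3)cc2)[n:6]1>>C[N-:3][N+:6]#[C:9]c1ccc(-c2ccoc2)cc1.[N:5]#[N:2]`. The step drawn here, read from left to right, is a loss of dinitrogen from a 2,5-disubstituted tetrazole to a nitrile imine.

What does the ring of the reactant hold? It has five members, four nitrogens and one carbon, and they run N3, N5, N2, C9, N6 and back to N3. C9 stands between N2 and N6, and N3 stands between N5 and N6. N5, N2 and N6 carry no substituent, so the ring bears two groups in all.

What lies beyond those two groups? The methyl group ends at its own carbon. The benzene ring on C9 carries a furan ring at the position opposite its bond to C9. The furan ring is joined through a carbon that is one atom removed from its oxygen. Neither of these two rings has a labelled atom, and both are drawn unchanged on the right-hand side of the arrow.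

Which bonds are lost? Two bonds of the five-membered ring break: C9-N2 breaks and N3-N5 breaks. The ring is cut at these two places, so it falls into two fragments: N5 with N2, and N3 with N6 and C9.

What is new in the products? N5 and N2 leave as dinitrogen, joined by a triple bond and bonded to nothing else. In the other product, C9-N6 is drawn as a triple bond. C9 bears the benzene ring, N6 bears a formal positive charge, and N3, bonded to N6 and the methyl group, bears a formal negative charge.

B3LYP-D3(BJ)/def2-SVP, gas phase, for energies, geometries and harmonic frequencies alike; in this class one molecule passes through the saddle point, and both barriers count from the reactant at its lowest located minimum. Added here is the change in zero-point energy, the energy that a molecule's vibrations keep even at absolute zero. This reaction's barrier: 44.0 kcal/mol in electronic energy, 40.1 kcal/mol with zero-point energy; the correction is -3.9 kcal/mol. In the 197 reactions counted for this class the median correction is -3.7 kcal/mol, four in five from -3.9 kcal/mol to -3.6 kcal/mol. A margin of 0.2 kcal/mol around the electronic barrier less 3.7 kcal/mol took in at least four in five of these reactions: keep it for a further reaction. Here: 40.3 kcal/mol with the median correction, 40.1 kcal/mol by the calculation: 0.2 kcal/mol apart, inside the margin.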